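What happens to the bonds in the step `COC(=O)c1ccc(/[N:9]=[CH:5]/[N-:6][N+:7]#[C:1]C)cc1>>COC(=O)c1ccc(-[n:9]2[c:1](C)[n:7][n:6][cH:5]2)cc1`, where does its transition state lie, and how high is its barrier?

C1 carries a methyl group and is joined to N7 by a triple bond as drawn. N7 bears the positive formal charge, and its neighbour N6 bears the negative one. N6 is bonded to C5, which carries one hydrogen and a double bond to N9. N9 carries a benzene ring with a methyl ester group in the para position. The two ends of this open chain are C1 and N9. The drawn product holds a five-membered ring.

As drawn, from left to right, this step is a ring closure of an N-imidoyl nitrile imine to a 4H-1,2,4-triazole.

Read off the drawing, C1-N9 forms as the new bond, and no bond breaks. In the same step, N6-C5 rises to a double bond and C5-N9 drops to a single bond. C1-N7, a triple bond in the reactant, ends as a ring bond.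

Throughout, by bond order is meant the Wiberg bond order in the IAO basis, by charge the IAO charge, at B3LYP-D3(BJ)/def2-SVP. How far has C1-N9 come at the transition state? How far have the bonds of the chain shifted there? Does charge pass between N9 and C1 on the way?

The target for the new bond is a C1-N9 distance of 1.39 Å at the product end of the path. At the transition state, the optimised structure has a C1-N9 distance of 2.45 Å at the transition state and a bond order of 0.19 for C1-N9. C1-N9 stands at 12% of its change in bond order. Along the chain, the same structure has a bond order of 2.30 for C1-N7, a bond order of 1.61 for C5-N9 and a bond order of 1.28 for N6-C5.

Turning to the two atoms of the new bond, the calculation has a charge of 0.11 e on C1 at the reactant end of the path, then a charge of 0.18 e on C1 at the transition state. The other end of the chain carries a charge of -0.36 e on N9 at the reactant end of the path, then a charge of -0.35 e on N9 at the transition state.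

Where on the path does this point lie? The saddle point is early. How many stages does the path have? The path runs in one stage.

How high is the climb to the transition state? For the energies, unless the sentence names something else, read every energy as electronic energy at ωB97M-V/def2-TZVP on geometries from B3LYP-D3(BJ)/def2-SVP in the gas phase and every barrier as measured from the minimum at the reactant end of the path. The calculation gives a 4.8 kcal/mol barrier at ωB97M-V/def2-TZVP//B3LYP-D3(BJ)/def2-SVP in the gas phase, in electronic energy, above the minimum at the reactant end of the path.

Where does the step end? It ends with a -55.3 kcal/mol reaction energy at ωB97M-V/def2-TZVP//B3LYP-D3(BJ)/def2-SVP in the gas phase, in electronic energy, between the minima at the two ends of the path.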